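`C[CH:7]=[N+:2]=[N-:3].C[C:1]#[C:5]C(F)(F)F>>C[C@@H:7]1[N:2]=[N:3][C:1](C)=[C:5]1C(F)(F)F`

`C[CH:7]=[N+:2]=[N-:3].C[C:1]#[C:5]CO>>C[C@@H:7]1[N:2]=[N:3][C:1](C)=[C:5]1CO`

One class holds both reactions shown: taken from left to right as drawn, either one is a 1,3-dipolar cycloaddition of a diazo compound to an alkyne.

Each left-hand side holds the same diazo compound, in which C7 carries a methyl group and a hydrogen and is joined to N2, with N3 at the end of the chain. Beside it stands an alkyne, with C1 and C5 joined by a triple bond and a methyl group on C1. In the trifluoromethyl member C5 carries a trifluoromethyl group; in the hydroxymethyl member C5 carries a hydroxymethyl group. That group is the one change between the members. The right-hand side of each reaction is a single molecule with a ring of five atoms: C7, N2, N3, C1 and C5. The ring holds two bonds absent from the left-hand side: C7-C5 and N3-C1. No bond is gone outright. C7-N2 drops to a single bond, and C5-C1, a triple bond on the left, is a double bond on the right. The positive charge on N2 and the negative charge on N3 are absent from the right-hand side. The varied group sits directly on C5, an atom whose bonds change: on the alkyne carbon at the left, and on the ring carbon bonded to C7 and C1 at the right.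

Either member's reaction energy is a difference between the separate, relaxed molecules of the two sides: right-hand side less left-hand side; structures are not part of the comparison: reactants and products are the gas-phase ones in both media; lower means further towards the negative; at 1.0 kcal/mol or less apart, two reaction energies are too close to call; the level B3LYP-D3(BJ)/def2-SVP and electronic energy are common to the four reaction energies.

The trifluoromethyl member has a reaction energy of -59.6 kcal/mol in the gas phase, the hydroxymethyl member one of -56.7 kcal/mol, so that the trifluoromethyl member lies 2.9 kcal/mol lower.

Taken in a conductor-like polarizable continuum model of toluene, the reaction energy is -59.8 kcal/mol in the trifluoromethyl member's case and -57.3 kcal/mol in the hydroxymethyl member's, so that the trifluoromethyl member lies 2.5 kcal/mol lower.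

The hydroxymethyl member's reaction energy less the trifluoromethyl member's equals the energy of an exchange on paper, in which the hydroxymethyl member's reaction runs forwards and the trifluoromethyl member's backwards.

Between the gas phase and the conductor-like model of toluene the shifts in reaction energy are -0.2 kcal/mol for the trifluoromethyl member, -0.6 kcal/mol for the hydroxymethyl member; the difference between the two changes by 0.4 kcal/mol, from +2.9 kcal/mol to +2.5 kcal/mol.

For this class the count runs over 329 pairs, which draw on 315 reactions: one reaction energy shifts by 0.5 kcal/mol and a pair's difference by 0.3 kcal/mol (median sizes); in eight pairs out of ten the difference changes by 0.8 kcal/mol at most; of 261 pairs with a lower member in the gas phase, that member is still the lower in the conductor-like model of toluene in 241, the other one in none, and the call is too close in 20; this pair is part of that count.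

For one more pair from the class, take the difference as it stands in the gas phase and use that value in the conductor-like model of toluene: eight pairs out of ten stay within 0.8 kcal/mol; of the 261 ranked pairs the ranking survives in 241; the 0.3 kcal/mol of a difference compares with 0.5 kcal/mol for a reaction energy on its own: larger, though not double; agreement between the two settings is counted; the accuracy of the continuum model is a separate matter.

For this pair the rule is off by 0.4 kcal/mol, a miss within the 0.8 kcal/mol that covers eight pairs in ten; the ranking is the same both times: the trifluoromethyl member lies lower in the gas phase and in the conductor-like model of toluene.

How often such an estimate holds was counted on some computed cases of the class; for further cases it may hold less often.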